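Question: which bonds change in `COc1cccc(/[CH:5]=[CH:3]/[CH2:6][O:9][C:1]#[N:4])c1>>COc1cccc([C@@H:5]([CH:3]=[CH2:6])[N:4]=[C:1]=[O:9])c1`, and how high is the barrier of this step?

Answer: in the reactant `COc1cccc(/[CH:5]=[CH:3]/[CH2:6][O:9][C:1]#[N:4])c1`, C5 carries the aryl ring, which bears a methoxy group meta to the side chain. C5 is joined by a double bond to C3, and C3 by a single bond to the methylene carbon C6. C6 bears O9, and O9 bears the cyano group, in which C1 is triple-bonded to N4. Read along the chain, N4, C1, O9, C6, C3 and C5 stand in a row, and the two ends of that row, N4 and C5, are unbonded in the reactant. In the product `[CH2:6]=[CH:3][C@@H:5]([N:4]=[C:1]=[O:9])c1cccc(OC)c1`, C5 carries the aryl ring, a hydrogen, a vinyl group made of C3 and C6, and N4 of an isocyanate group, in which C1 stands between N4 and O9 with a double bond to each. C6 has lost O9 and is the methylene end of the vinyl group. The allyl unit has thus passed from O9 to N4 and is attached through its other end.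

N4-C5 forms and O9-C6 breaks in the same step. C3-C5 drops to a single bond and C6-C3 rises to a double bond, so the alkene stands at the chain end in the product. C1-O9 rises to a double bond and N4-C1 drops to a double bond, which turns the cyanate group into the isocyanate group. One bond forms, one breaks, and four change order. The aryl ring and the methoxy group stay as drawn. At the transition state the reacting atoms form a ring of six atoms: N4, C1, O9, C6, C3 and C5.

Each number in a solvent rests on single points at the gas-phase geometries, in electronic energy at B3LYP-D3(BJ)/def2-SVP, and is set against the gas phase; the barrier is counted from the minimum at the reactant end of the path; up to 0.5 kcal/mol counts as about the same. The calculation gives a barrier of 12.4 kcal/mol in the gas phase for this rearrangement. In acetonitrile the conductor-like model lowers the barrier by 1.2 kcal/mol and SMD lowers it by 1.4 kcal/mol. In toluene the conductor-like model lowers the barrier by 0.6 kcal/mol and SMD lowers it by 0.8 kcal/mol. Acetonitrile leaves the barrier 0.6 kcal/mol below where toluene leaves it, both in the conductor-like model.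

Charges are IAO charges. The labelled atoms are N4, C1 and O9 of the cyanate group and C6, C3 and C5 of the allyl chain, and at them N4-C5 forms, O9-C6 breaks, C1-O9 and C6-C3 rise to double bonds, C3-C5 drops to a single bond and N4-C1 drops to a double bond. The labelled atoms bear 0.26 e more charge, whatever its sign, at the transition state than at the reactant end of the path. Of every 100 steps computed alike whose labelled atoms bear over 0.10 e more charge, signs aside, at the transition state, acetonitrile in the conductor-like model lowers the barrier in 64, leaves it about the same in 20 and raises it in 16: this step is one of the 64 with the lower barrier; in SMD acetonitrile lowers this step's barrier.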